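`Clc1ccc([N:7]=[N+:3]=[N-:8])cc1.C[C:4](C)=[CH2:1]`

Put yourself in the forecaster's seat, with nothing but two drawings before you. The forecaster thought at once of an azide adding across an alkene in one step to close a ring. You can read the rest off the structures. One molecule carries a chain of three nitrogen atoms, N7, N3 and N8, with N7 attached to a chlorophenyl ring and N8 at the free end. The other is an alkene whose carbon C4 bears two methyl groups and whose carbon C1 is a plain methylene end. In the product the bond N7-C1 is new, the bond N8-C4 is new as well, and the ring as drawn has five members.

Which of the two contacts did the forecaster picture as the tighter one? The forecaster reasoned that the alkene's filled pi orbital would feed the azide's empty one, and, mistakenly, that N7 meeting C1 should be the better-matched pairing, though that empty orbital is in fact larger on N8 than on N7. It reasoned that C1 would also be the more open carbon. The two methyl groups on C4 were expected to keep N8 at a distance, so the contact of N8 with C4 should be the longer one at the saddle point.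

How high should the climb be? The forecaster argued that the azide would have to bend and the alkene would have to pyramidalise before any bonding could pay back. It thought that the chloro group and the methyl groups should help the orbital match somewhat, while the substituents around C4 would work the other way. As for the place of the saddle point, the forecaster judged that both contacts would still be stretched and both fragments partly deformed, and it concluded that the transition state should be central.

Now to the calculation, and names come before anything else: partner A is `[N-:8]=[N+:3]=[N:7]c1ccc(Cl)cc1`, which bears N3, N7 and N8, and partner B is `[CH2:1]=[C:4](C)C`, which bears C1 and C4. You will want to know about the path itself, and here the path has a single stage. At the saddle point the reacting atoms form a ring of five atoms, and the mode that carries the system across has a single imaginary frequency of 365i cm-1.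

Where do the two new contacts stand? Take the methylene end. The optimised saddle point has N7-C1 at 2.18 Å at the transition state. On that distance, the forecast of 2.10 Å for N7-C1 was 0.08 Å too short, which counts as a hit. Then look at the carbon with the two methyl groups, where the same structure shows N8-C4 at 2.14 Å. The forecast of 2.50 Å for N8-C4 was 0.36 Å too long. For scale, the finished ring has N7-C1 at 1.46 Å at the product end of the path and N8-C4 at 1.50 Å.

Lengths are one measure; how much bonding is there? A word on definitions: bond orders are Wiberg bond orders in the IAO basis and charges are IAO charges, at B3LYP-D3(BJ)/def2-SVP. Set side by side, the bond order of N7-C1 at the transition state, 0.32, and that of N8-C4, 0.34, are about the same. Within the two partners you find C1-C4 with a bond order of 1.52 at the transition state and N7-N3 with a bond order of 1.38. Counted as progress, on average the two forming bonds stand at 34% of their change in bond order. Regarding the position of the saddle point along the path, the blind forecast that the transition state would be central does not hold: the saddle point is early.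

What does it cost to get there? You need a convention for the energies: what follows is electronic energy at ωB97M-V/def2-TZVP on geometries from B3LYP-D3(BJ)/def2-SVP in the gas phase wherever nothing else is named, with each barrier counted from the complex of the two partners. Start with the deformation of each partner, where the electronic distortion energy of partner B at B3LYP-D3(BJ)/def2-SVP in the gas phase, 7.9 kcal/mol, is smaller than that of partner A, 22.5 kcal/mol. Against that stands an electronic interaction energy of -15.6 kcal/mol between the two distorted partners at the transition state at B3LYP-D3(BJ)/def2-SVP in the gas phase. The orbitals can be asked about direction, and the gap from the HOMO of partner B to the LUMO of partner A at B3LYP-D3(BJ)/def2-SVP, 5.4 eV, is smaller than the gap from the HOMO of partner A to the LUMO of partner B at B3LYP-D3(BJ)/def2-SVP, 6.9 eV. In terms of charge, partner A has taken up 0.10 e of charge at the transition state. From the other end of the path, the calculation reports a reaction energy in electronic energy between the minima at the two ends of the path at ωB97M-V/def2-TZVP//B3LYP-D3(BJ)/def2-SVP in the gas phase that comes to -27.7 kcal/mol. And the climb itself? The computed profile has a barrier in electronic energy above the complex of the two partners at ωB97M-V/def2-TZVP//B3LYP-D3(BJ)/def2-SVP in the gas phase that comes to 25.5 kcal/mol. The blind forecast of 20.0 kcal/mol for the barrier in electronic energy above the complex of the two partners at ωB97M-V/def2-TZVP//B3LYP-D3(BJ)/def2-SVP in the gas phase was 5.5 kcal/mol too low.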